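Which bonds change in the step `CC(=O)[CH:5]=[N+:7]=[N-:1].C[C:3](C1CC1)=[S:6]>>CC(=O)[C@H:5]1[N:7]=[N:1][C@:3](C)(C2CC2)[S:6]1`, and how does its barrier stand among the steps of its class? In `CC(=O)[CH:5]=[N+:7]=[N-:1]`, C5 carries one hydrogen and an acetyl group and is double-bonded to N7, which bears a formal positive charge, while the terminal N1 bears a formal negative charge. In `C[C:3](=[S:6])C1CC1`, C3 carries a methyl group and a cyclopropyl ring and is double-bonded to S6. As drawn, from left to right, this step is a 1,3-dipolar cycloaddition of a diazo compound to a thiocarbonyl group. Two bonds form: C5-S6 joins the carbon end of the diazo unit to sulfur, and N1-C3 joins its terminal nitrogen to the thiocarbonyl carbon. C5-N7 drops to a single bond, and S6-C3 drops to a single bond. At the saddle point the reacting atoms form a ring of five atoms, and the arrangement is s-cis: the oxygen of the carbonyl group on C5 lies on the same side of its bond to C5 as the double bond C5-N7. The product `CC(=O)[C@H:5]1[N:7]=[N:1][C@:3](C)(C2CC2)[S:6]1` contains a new five-membered ring of C5, N7, N1, C3 and S6. In it, C5 bears hydrogen, the acetyl group, N7 and S6; C3 bears the methyl group, the cyclopropyl ring, N1 and S6; and N7 and N1 carry no formal charge. The geometries come from B3LYP-D3(BJ)/def2-SVP; the barriers, electronic energies in the gas phase, count from the separated molecules. This step's barrier reads 8.0 kcal/mol at B3LYP-D3(BJ)/def2-SVP and 12.3 kcal/mol at ωB97M-V/def2-TZVP, a move by +4.3 kcal/mol. Eight of ten of the 41 steps of its class computed alike show a move between +3.2 kcal/mol and +5.0 kcal/mol, with a median of +4.2 kcal/mol: this step lies inside that span. The barrier at ωB97M-V/def2-TZVP of a next step computed alike is estimated by its barrier at B3LYP-D3(BJ)/def2-SVP with the class's median added, give or take 1.0 kcal/mol: of the steps counted, eight of ten or more bear that out. Left as it stands, this step's 8.0 kcal/mol at B3LYP-D3(BJ)/def2-SVP lies 4.3 kcal/mol from its barrier at ωB97M-V/def2-TZVP; once the median is added the distance is 0.1 kcal/mol (the sum: 12.2 kcal/mol): within the allowance. This step is one of the 41 steps counted.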